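How high is the barrier when this ring gives up carbon dioxide, and what does the top of the path look like?

Let us begin with what the forecaster could see, and what not. It had the structures and the list of bonds that change, and it had no number from the calculation. Here is the reaction as drawn: `CCC(=O)C[CH2:9][c:3]1[n:4][o:2][c:8](=O)[o:6]1>>CCC(=O)C[CH2:9][N:4]=[C:3]=[O:6].O=[C:8]=[O:2]`. As drawn, from left to right, this step is a loss of carbon dioxide from a dioxazolone to an isocyanate (the Lossen type).

Read the left side slowly. The ring has five atoms. Going round it, C3 is bonded to N4, N4 to O2, O2 to C8, C8 to O6, and O6 back to C3. C8 also bears a carbonyl oxygen outside the ring. C3 is bonded to C9, the first carbon of a side chain that carries a ketone.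

Now read across the arrow. Three bonds break and one forms: C9-C3, N4-O2 and C8-O6 are lost, and C9-N4 is the new bond. C3-O6 and O2-C8 each rise to a double bond. O2 and C8 leave with the carbonyl oxygen as carbon dioxide, while N4, C3 and O6 stay on the chain as the isocyanate, with C9 now on N4.

What could be reasoned from that alone? The forecaster thought N4-O2 would be the natural trigger and far advanced at the saddle point. It reasoned, mistakenly, that the lone pair of O6 would push C8 out as carbon dioxide (in the usual picture the push comes from O2, and O6 takes the electrons of the C8-O6 bond). It expected C8-O6 to be stretched but still not fully broken. The forecaster judged the ketone too remote to take part. It expected C9-N4 to be still long and only weakly formed at the saddle point. The forecaster argued that the stabilisation of the departing carbon dioxide and of the forming isocyanate would keep the barrier in check. A largely broken N4-O2 set against a partly formed C9-N4 should put the saddle point around the middle of the path.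

Now to the calculation, and to the lengths. The ring and its chain start from C9-C3 at 1.48 Å at the reactant end of the path, N4-O2 at 1.41 Å and C8-O6 at 1.39 Å. Take the new bond. In the isocyanate the optimised structure has C9-N4 at 1.44 Å at the product end of the path. Next stands C9-N4 at 2.20 Å at the transition state, and the forecast of 2.10 Å for C9-N4 came out 0.10 Å too short, which counts as a hit. The computed structure places the ring bond at O6 at C8-O6 at 2.21 Å. The forecast of 1.75 Å for C8-O6 came out 0.46 Å too short. The other two bonds stand at N4-O2 at 1.93 Å and C9-C3 at 1.56 Å.

Lengths alone give only part of the look of this structure. The charges are IAO charges and the bond orders are of Wiberg's kind, in the IAO basis, at B3LYP-D3(BJ)/def2-SVP. Around C9 the calculation finds C9-N4 with a bond order of 0.15 at the transition state and C9-C3 with a bond order of 0.82. The ring bonds on the oxygens show N4-O2 with a bond order of 0.34 and C8-O6 with a bond order of 0.16. The two carbon-oxygen bonds that end as double bonds show C3-O6 with a bond order of 1.52 and O2-C8 with a bond order of 1.70. The charges on the ring oxygens come in pairs. One pair is O6 with a charge of -0.31 e at the reactant end of the path and O6 with a charge of -0.49 e at the transition state. The other pair is O2 with a charge of -0.22 e at the reactant end of the path and O2 with a charge of -0.30 e at the transition state.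

How far has each bond moved? C9-N4 stands at 14% of its change in bond order, and C9-C3 stands at 20% of its change in bond order. N4-O2 stands at 66% of its change in bond order, and C8-O6 stands at 84% of its change in bond order. On average the four forming and breaking bonds stand at 46% of their change in bond order, with a synchronicity of 0.58 at the transition state. The path has a single stage. The blind forecast that the transition state would be central holds: the saddle point is central.

Now the energies, which answer the other half of your question. Unless something else is named, an energy here is an electronic energy at ωB97M-V/def2-TZVP on geometries from B3LYP-D3(BJ)/def2-SVP in the gas phase, and a barrier is counted from the minimum at the reactant end of the path. For the whole step the calculation gives a -38.6 kcal/mol reaction energy in electronic energy between the minima at the two ends of the path at ωB97M-V/def2-TZVP//B3LYP-D3(BJ)/def2-SVP in the gas phase. As for the medium, going from the gas phase to the SMD (solvation model based on density) continuum model of acetonitrile at B3LYP-D3(BJ)/def2-SVP, in electronic energy, moves the barrier, counted from the reactant at its lowest located minimum, by 0.8 kcal/mol, which counts as about the same. With the other solvent, going from the gas phase to the SMD (solvation model based on density) continuum model of toluene at B3LYP-D3(BJ)/def2-SVP, in electronic energy, moves the barrier, counted from the reactant at its lowest located minimum, by 0.6 kcal/mol, which counts as about the same. That leaves the climb itself. The barrier in electronic energy above the minimum at the reactant end of the path in the gas phase, always with the saddle point and the minima on both sides as optimised at B3LYP-D3(BJ)/def2-SVP, comes to 38.6 kcal/mol at B3LYP-D3(BJ)/def2-SVP, 43.3 kcal/mol at M06-2X/6-311+G(d,p), 45.6 kcal/mol at ωB97X-D/def2-SVP, 42.8 kcal/mol at ωB97X-D/def2-TZVP and 41.9 kcal/mol at ωB97M-V/def2-TZVP. The blind forecast of 36.0 kcal/mol for the barrier in electronic energy above the minimum at the reactant end of the path at ωB97M-V/def2-TZVP//B3LYP-D3(BJ)/def2-SVP in the gas phase came out 5.9 kcal/mol too low.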